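The ethoxy member is `CCO[C:1](=[O:6])[CH2:9][SiH:8](C)C>>CCO[C:1]([O:6][SiH:8](C)C)=[CH2:9]`, the hydrogen member `C[SiH:8](C)[CH2:9][CH:1]=[O:6]>>C[SiH:8](C)[O:6][CH:1]=[CH2:9]`. Taken from left to right as drawn, each of the two reactions is a 1,3-shift of a silyl group from carbon to oxygen. In the ethoxy member and the hydrogen member alike, the left-hand side has Si8, bearing two methyl groups and a hydrogen, bonded to the methylene carbon C9; C9 is bonded to C1, and C1 carries O6 through a double bond. On the right-hand side of each, O6 stands between C1 and Si8, and C9 is a terminal methylene joined to C1 by a double bond. The Si8-O6 bond forms and the Si8-C9 bond breaks; C9-C1 rises to a double bond and C1-O6 drops to a single bond. The one group that changes is the group on C1: an ethoxy group, attached through its oxygen, in the ethoxy member, and a hydrogen atom in the hydrogen member. On each side it stands directly on C1, an atom whose bonds change, and is separated from Si8 by C1 and C9 on the left-hand side, by C1 and O6 on the right-hand side. At neither level is a structure relaxed again: reactants and products stand as optimised at B3LYP-D3(BJ)/def2-SVP; right-hand side less left-hand side, taken between the reactant and the product, each at its lowest located minimum: that is either member's reaction energy; a difference of 1.0 kcal/mol or less is too close to call; above that, the lower reaction energy is the more negative or less positive one; only the level changes; the reaction energies stay electronic and in the gas phase. At B3LYP-D3(BJ)/def2-SVP the reaction energy of the ethoxy member is 5.1 kcal/mol and that of the hydrogen member -9.5 kcal/mol: a difference of 14.6 kcal/mol, and the hydrogen member lies lower. The ethoxy member's reaction energy at B3LYP-D3(BJ)/def2-TZVP amounts to 3.4 kcal/mol, the hydrogen member's to -11.7 kcal/mol; the two differ by 15.1 kcal/mol, with the hydrogen member the lower. Subtracting the ethoxy member's reaction energy from the hydrogen member's gives the energy of a formal exchange: the hydrogen member's reaction forwards, the ethoxy member's backwards. On going from B3LYP-D3(BJ)/def2-SVP to B3LYP-D3(BJ)/def2-TZVP the reaction energy of the ethoxy member shifts by -1.7 kcal/mol, the one of the hydrogen member by -2.2 kcal/mol; the difference reads -14.6 kcal/mol at B3LYP-D3(BJ)/def2-SVP and -15.1 kcal/mol at B3LYP-D3(BJ)/def2-TZVP and so changes by 0.5 kcal/mol. The count for this class covers 196 pairs built from 185 reactions: a reaction energy shifts by 2.4 kcal/mol in the median, a difference by 0.5 kcal/mol (sizes only); eight in ten differences change by 0.8 kcal/mol at most; ranking is possible at B3LYP-D3(BJ)/def2-SVP for 145 pairs: at B3LYP-D3(BJ)/def2-TZVP the ranking comes out the same in 132, opposite in none, too close to call in 13; this pair is one of the pairs counted for the class. If a further pair from the class is to be judged, take the difference as it stands at B3LYP-D3(BJ)/def2-SVP and use that value at B3LYP-D3(BJ)/def2-TZVP: eight pairs out of ten stay within 0.8 kcal/mol; in 132 of the 145 ranked pairs the lower member stays the same; single reaction energies are shifted at least twice as much, 2.4 kcal/mol against 0.5 kcal/mol in the median; the counts compare one setting with the other and give no verdict on either level. This pair: a change of 0.5 kcal/mol in the difference, within the 0.8 kcal/mol that covers eight pairs in ten; the hydrogen member stays the lower member, at B3LYP-D3(BJ)/def2-SVP and at B3LYP-D3(BJ)/def2-TZVP.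

How often such an estimate holds was counted on some computed cases of the class; for further cases it may hold less often.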